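`N[C:8](N)=[CH:6]C[C:2](=O)[CH3:3]`

Two bonds have to be made and one broken. C3-C8 forms, C2-C6 forms, and C3-C2 breaks. In the reactant `N[C:8](N)=[CH:6]C[C:2](=O)[CH3:3]` the methyl carbon C3 is attached to the carbonyl carbon C2. A methylene group links C2 to C6, and C6 is doubly bonded to C8, the carbon that bears both amino groups. In the product `N[C:8](N)([C@H:6]1C[C:2]1=O)[CH3:3]` the methyl group stands on C8, and C2 is bonded to C6, so that C2, the methylene carbon and C6 make up a three-membered ring with the carbonyl oxygen still on C2. As drawn, C8-C6 drops to a single bond. The whole change reads `N[C:8](N)=[CH:6]C[C:2](=O)[CH3:3]>>N[C:8](N)([C@H:6]1C[C:2]1=O)[CH3:3]`.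

At the saddle point the reacting atoms form a ring of four atoms, namely C3, C8, C6 and C2. The saddle point and the minima on both sides of it were optimised at B3LYP-D3(BJ)/def2-SVP in the gas phase, and each other level enters as a single point on those structures.

What remains open is a matter of energy. How high is the barrier for moving a methyl group from C2 to C8 while the small ring closes? What does each level give for it, and for the energy of the product against the reactant? A convention is needed before any value is quoted: unless something else is named, an energy here is an electronic energy at B3LYP-D3(BJ)/def2-SVP in the gas phase, and a barrier is counted from the minimum at the reactant end of the path.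

As for the barrier, with the saddle point and the minima on both sides kept as optimised at B3LYP-D3(BJ)/def2-SVP, the barrier in electronic energy above the minimum at the reactant end of the path in the gas phase comes to 83.8 kcal/mol at B3LYP-D3(BJ)/def2-SVP, 85.9 kcal/mol at B3LYP/def2-SVP and 87.4 kcal/mol at ωB97M-V/def2-TZVP.

The reaction energies are taken in the same order of levels. The geometry's own level yields a reaction energy of 36.2 kcal/mol in electronic energy between the minima at the two ends of the path at B3LYP-D3(BJ)/def2-SVP in the gas phase. The second level gives a reaction energy of 37.1 kcal/mol in electronic energy between the minima at the two ends of the path at B3LYP/def2-SVP//B3LYP-D3(BJ)/def2-SVP in the gas phase. The third level returns a reaction energy of 32.9 kcal/mol in electronic energy between the minima at the two ends of the path at ωB97M-V/def2-TZVP//B3LYP-D3(BJ)/def2-SVP in the gas phase.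

There remain the shifts of the barrier against the geometry's own level. Set against B3LYP-D3(BJ)/def2-SVP, B3LYP/def2-SVP//B3LYP-D3(BJ)/def2-SVP raises the barrier, counted from the minimum at the reactant end of the path, by 2.1 kcal/mol, both in electronic energy in the gas phase. Set against B3LYP-D3(BJ)/def2-SVP, ωB97M-V/def2-TZVP//B3LYP-D3(BJ)/def2-SVP raises the barrier, counted from the minimum at the reactant end of the path, by 3.6 kcal/mol, both in electronic energy in the gas phase.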